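Student: When these two molecules join into a bicycle, where along the way does the top of the climb lie, and what do the two new bonds look like there?

Let us begin with the structures as drawn. The first partner is `C[C:6]#[N+:3][CH2-:4]`. It is a chain of three reacting atoms: C6 carries a methyl group and is drawn with a triple bond to N3, N3 bears the formal positive charge, and C4 is a methylene end with the formal negative charge. The second partner is `C[C:9]1=[CH:2]C1`, a three-membered ring with one double bond. C9 and C2 are the two carbons of that double bond. C9 carries a methyl group, C2 carries a hydrogen, and both are tied to the same ring methylene.

Now the product, `C[C:6]1=[N:3][CH2:4][C@:9]2(C)C[C@H:2]12`. C6 is joined to C2, and C4 is joined to C9, so a five-membered ring has closed onto the three-membered one, and the two rings share the C2-C9 edge. In the drawing C2-C9 drops to a single bond, and C6-N3 drops from a triple to a double bond. The methyl-bearing carbon of the chain has met the hydrogen-bearing carbon of the ring, and the methylene end has met the methyl-bearing ring carbon. C6-C2 forms and C4-C9 forms; these are the two contacts to watch.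

That leaves several questions open. How far apart do the two pairs of atoms stand at the start of the stretch in which the bonds change? Where in that stretch does the transition state come? How far has each new bond come there? And how high is the climb?

Two conventions are needed for the walk. For the energies, energies are given in electronic energy at B3LYP-D3(BJ)/def2-SVP in the gas phase, unless something else is named, and a barrier is counted from the complex of the two partners. For the bonds, the bond orders are of Wiberg's kind, in the IAO basis.

Start at the reactant end and look at the two carbon-carbon gaps between the partners: at 2% of the stretch of the path in which the bonds change the electronic energy at B3LYP-D3(BJ)/def2-SVP in the gas phase is 3.5 kcal/mol above the complex of the two partners, with C6-C2 at 2.75 Å (bond order 0.06), C4-C9 at 2.93 Å (0.05).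

Next, move along to the top of the energy profile and look at the same two gaps again, together with their bond orders. In the calculation, at 27% of that stretch the energy is 5.8 kcal/mol, with C6-C2 at 2.52 Å (bond order 0.18), C4-C9 at 2.58 Å (0.17). As for its place on the way, judged by how far the bond changes have come, the transition state is early.

You also asked how the two new bonds compare at that place. The computed bond orders say that at the transition state, C6-C2 and C4-C9 are about equally far along. And over the whole way from one end to the other, along the path the bonds change in one stage.

What remains is the height of the climb. The path itself shows a 5.8 kcal/mol barrier in electronic energy above the complex of the two partners at B3LYP-D3(BJ)/def2-SVP in the gas phase. A second energy evaluation on the same geometries yields a 7.4 kcal/mol barrier in electronic energy above the complex of the two partners at ωB97M-V/def2-TZVP//B3LYP-D3(BJ)/def2-SVP in the gas phase.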